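`Cl[c:7]1nc[cH:9][n:3][n:6]1.COc1ccccc1C[C:4]#[CH:8]`

Take the bonds C7-C8, C9-C4, C7-N6 and N3-C9: which of them are made and which are broken in `Cl[c:7]1nc[cH:9][n:3][n:6]1.COc1ccccc1C[C:4]#[CH:8]>>COc1ccccc1C[c:4]1[cH:9]cn[c:7](Cl)[cH:8]1.[N:3]#[N:6]`?

As drawn, from left to right, this step is a Diels-Alder reaction of a triazine or pyridazine with an alkyne in which dinitrogen leaves in the same kinetic step. From the saddle point the path followed at this level leads down to the aromatic ring and dinitrogen; at the bicyclic adduct's geometry, far below the saddle point, it crosses a nearly flat shelf, falling only a little, without stopping at a minimum: on this path cycloaddition and loss of dinitrogen are one step.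

Of these four bonds, C7-C8 and C9-C4 form, while C7-N6 and N3-C9 break.

What does the ring partner carry at its reacting atoms? `Cl[c:7]1nc[cH:9][n:3][n:6]1` is a triazine, a six-membered ring of three carbon and three nitrogen atoms, in which N3 and N6 are neighbours. C7 is bonded to N6 and to the unlabelled ring nitrogen, and it bears a chlorine atom. C9 is bonded to N3 and bears a hydrogen atom.

What does the alkyne carry? `[CH:8]#[C:4]Cc1ccccc1OC` is a terminal alkyne. C8 bears a hydrogen atom. C4 bears a methylene group, and that group links it to a benzene ring with a methoxy group on the neighbouring ring carbon.

What is new at the end? N3 and N6 leave as `N#N`, joined by a triple bond. The new six-membered ring of `COc1ccccc1C[c:4]1[cH:9]cn[c:7](Cl)[cH:8]1` is a pyridine, made of five carbon atoms and the unlabelled nitrogen. C8-C4, a triple bond in the alkyne, is a ring bond here. In this ring C7 bears the chlorine atom, C8 and C9 each bear a hydrogen atom, and C4 bears the methylene group.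

On geometries from B3LYP-D3(BJ)/def2-SVP throughout: electronic energies in the gas phase, with barriers from the separated molecules. Between B3LYP-D3(BJ)/def2-SVP and B3LYP-D3(BJ)/def2-TZVP this step's barrier moves by +4.1 kcal/mol: from 16.3 kcal/mol to 20.4 kcal/mol. Computed alike, 296 steps of its class show a median move of +3.5 kcal/mol; eight of ten moves range from +2.7 kcal/mol to +5.0 kcal/mol: this step lies inside that span. What carries over to a next step computed alike is the barrier at B3LYP-D3(BJ)/def2-SVP plus the class's median, with an allowance of 1.5 kcal/mol, as an estimate of the barrier at B3LYP-D3(BJ)/def2-TZVP: among the steps counted the allowance covered eight of ten or more. Left as they are, this step's two barriers are 4.1 kcal/mol apart; the sum comes to 19.8 kcal/mol with the median, 0.6 kcal/mol away: within the allowance. This step is one of the 296 steps counted.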